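Methyl groups and a dioxolane ring sit on or next to the reacting atoms of the step `C[C:3]#[N+:7][CH-:2]/[C:8](C)=[C:10](/C1OCCO1)[CH3:5]>>C/[CH:3]=[N:7]/[CH:2]=[C:8](/C)[C:10](C1OCCO1)=[CH2:5]`. As drawn, from left to right, this step is a [1,6] shift of hydrogen from a methyl group, cis to the dipole on the far carbon of the vinyl group, to the nitrile carbon of a C-vinyl nitrile ylide, giving a 2-azatriene. The left side is one molecule, the ylide, and N7 in it carries a formal positive charge and C2 a formal negative charge. The right side is also one molecule, and none of its atoms carries a formal charge. In the ylide, C3 is the carbon triply bonded to N7 and bears a methyl group. C5 is the carbon of the methyl group on C10, and H5 is one of its three hydrogens. C10 also bears the dioxolane ring, attached through the ring carbon between the two oxygens, and C8 bears a further methyl group. On the product side, H5-C3 is the new bond, and H5-C5 is gone. C5-C10 rises to a double bond, C8-C2 rises to a double bond, and C10-C8 drops to a single bond. The carbon-nitrogen triple bond of the ylide is drawn as a double bond in the product. H5 is bonded to one end of the six-atom chain C5, C10, C8, C2, N7, C3 in the reactant and to the other end in the product. C5 is a methylene end on the product side, and C3 bears the former H5 and its methyl group. Energies, geometries and harmonic frequencies alike come from B3LYP-D3(BJ)/def2-SVP, gas phase; the class is one in which one molecule becomes another; the two reaction energies told here are taken between the reactant and the product, each at its lowest located minimum, as the product side's energy less the reactant side's; each species counts as an ideal gas at 1 atm, 298.15 K; what is called the entropy term is minus the temperature times the change of entropy: plus where entropy is lost, minus where it is gained. The correction of this step is +3.1 kcal/mol: its reaction energy is -22.1 kcal/mol in electronic energy and -19.0 kcal/mol in free energy. The correction splits into +0.4 kcal/mol from zero-point energy and thermal enthalpy and +2.7 kcal/mol from the entropy term. Over all 17,607 computed steps in which one molecule becomes another, whatever their class, none larger than 26 non-hydrogen atoms, the corrections have their median at +0.1 kcal/mol; -1.6 kcal/mol to +3.1 kcal/mol holds four in five; for a step whose class is not counted, that gives the rule by the count of molecules: the electronic reaction energy as it stands, margin 3.0 kcal/mol. Among 166 counted steps of this class the median correction is +2.2 kcal/mol; +1.3 kcal/mol to +3.2 kcal/mol holds four in five; this step's own correction lies inside that range. On a further step of the class the estimate of the reaction energy in free energy is its electronic reaction energy plus 2.2 kcal/mol, with a margin of 1.0 kcal/mol, the greatest distance from the median inside that range; at least four in five of the counted steps lie within it; such a margin covers the correction alone and says nothing of how accurate either reaction energy is. Here the rule by the count of molecules leaves -22.1 kcal/mol as it stands, and the calculation gives -19.0 kcal/mol: a gap of 3.1 kcal/mol, outside that rule's margin of 3.0 kcal/mol. By the class's median, -22.1 kcal/mol plus 2.2 kcal/mol, the estimate for this step is -19.9 kcal/mol: a gap of 0.9 kcal/mol to the computed -19.0 kcal/mol, inside the class's margin of 1.0 kcal/mol; on this step the class's rule is the closer of the two.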